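Student: I am stuck on this step, `CC(C)(C)[C@H]1C[C@H:6]2[CH:8]=[N:7][C@@H:9]1[N:3]=[N:5]2>>CC(C)(C)[C@H]1C[CH:6]=[CH:8][N:7]=[CH:9]1.[N:5]#[N:3]`: which bonds change, and how high is the way across?

Tutor: Let us take it slowly and begin with the drawing on the left, because you can read a great deal from it. C9 is bonded to three heavy atoms: N3, the imine nitrogen N7, and the ring carbon that bears the tert-butyl group. C6 is bonded to N5, to the imine carbon C8, and to a methylene group. That methylene group links C6 to the tert-butyl carbon, so the tert-butyl group stands one atom away from C9. C8 and N7 share a double bond, and N3 and N5 share another. Those two nitrogens form a bridge across the ring, from C9 to C6.

Now compare this with the right side of the arrow, which holds two separate molecules, `CC(C)(C)[C@@H]1[CH:9]=[N:7][CH:8]=[CH:6]C1` and `[N:5]#[N:3]`. The bridge has gone from the ring, so C6-N5 and N3-C9 both break. In the ring, C6-C8 rises to a double bond and C9-N7 rises to a double bond, while N7-C8 drops to a single bond. N5-N3 rises to a triple bond. The tert-butyl carbon and the methylene group keep their bonds.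

The step drawn here, read from left to right, is a retro-Diels-Alder loss of dinitrogen from the bicyclic adduct of an azine and an alkene.

What would one expect from the drawing alone? The forecaster reasoned that the two breaking bonds would differ. It argued that stretching N3-C9 would let the lone pair of N7 feed into the empty orbital developing at C9. It expected negative charge to sit on the departing nitrogen pair. The forecaster judged that loosening C6-N5 would bring a weaker stabilization through the link from C8 to N7. The forecaster expected N3-C9 to run ahead of C6-N5. It expected the path to stay in one continuous stage through a single transition state. The forecaster reasoned that two sigma bonds would have to weaken before the new bonds paid back, and it thought the help from N7 would lower that cost against an all-carbon ring. The forecaster expected a central transition state.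

With those ideas on the table, we can walk along the path, and two conventions come with us. Energies are given in electronic energy at B3LYP-D3(BJ)/def2-SVP in the gas phase, unless something else is named, and a barrier is counted from the minimum at the reactant end of the path. Charges are IAO charges and bond orders are Wiberg bond orders in the IAO basis.

What is there to look at in the molecule? Watch the two bonds that tie the bridge to the ring, and keep an eye on the energy beside them. 2% into the stretch of the path in which the bonds change, the electronic energy at B3LYP-D3(BJ)/def2-SVP in the gas phase stands at 1.4 kcal/mol above the minimum at the reactant end of the path; C6-N5 is 1.59 Å long (bond order 0.87), N3-C9 is 1.57 Å long (0.87).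

Now for your second question: how high is the way across? The climb comes out as a barrier in electronic energy above the minimum at the reactant end of the path at B3LYP-D3(BJ)/def2-SVP in the gas phase that comes to 7.5 kcal/mol. Right beside it stands a barrier in electronic energy above the minimum at the reactant end of the path at ωB97M-V/def2-TZVP//B3LYP-D3(BJ)/def2-SVP in the gas phase that comes to 10.7 kcal/mol. The blind forecast of 27.0 kcal/mol for the barrier in electronic energy above the minimum at the reactant end of the path at B3LYP-D3(BJ)/def2-SVP in the gas phase lies 19.5 kcal/mol over the calculated value.

Where on the path does the top stand? The transition state lies at 27% of the stretch of the path in which the bonds change. What do the two bonds look like at that spot? 27% into the stretch of the path in which the bonds change, the electronic energy at B3LYP-D3(BJ)/def2-SVP in the gas phase stands at 7.5 kcal/mol above the minimum at the reactant end of the path; C6-N5 is 1.86 Å long (bond order 0.56), N3-C9 is 1.79 Å long (0.59). As for where the saddle point sits, the blind forecast that the transition state would be central does not hold: judged by how far the bond changes have come, the transition state is early.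

Do C6-N5 and N3-C9 change together or one after the other? C6-N5 and N3-C9 are about equally far along at the transition state. Bond by bond, C6-N5 reaches half of its change at 33% of the stretch of the path in which the bonds change, and N3-C9 reaches half of its change at 35% of that stretch. The blind forecast that N3-C9 would change before C6-N5 along the path stays open: the calculation does not settle it. The shape of the path: the forecast that the path would run in one stage holds: along the path the bonds change in one stage.

Keep your eyes on the same two bonds past the saddle point, and look at the energy again. 76% into the stretch of the path in which the bonds change, the electronic energy at B3LYP-D3(BJ)/def2-SVP in the gas phase stands at 13.2 kcal/mol below the minimum at the reactant end of the path; C6-N5 is 2.36 Å long (bond order 0.10), N3-C9 is 2.27 Å long (0.11). The point at 76% of that stretch is not the path's end: its energy stands 18.8 kcal/mol above the minimum at the product end of the path. The whole step carries a reaction energy in electronic energy between the minima at the two ends of the path at B3LYP-D3(BJ)/def2-SVP in the gas phase that comes to -32.0 kcal/mol.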